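Which bonds change in the step `C/[N:4]=[N+:3](\C)[N-:5]C(=O)C(F)(F)F.C1CC1[CH:6]=[CH2:9]>>C[N:4]1[N:3](C)[N:5](C(=O)C(F)(F)F)[C@@H:6](C2CC2)[CH2:9]1`, and how high is its barrier?

The azimine `C/[N:4]=[N+:3](\C)[N-:5]C(=O)C(F)(F)F` is an open chain of three nitrogen atoms. Its end atom N4 bears a methyl group and is drawn with a double bond to the central atom N3. N3 bears a second methyl group and the formal positive charge. The other end atom, N5, bears the formal negative charge and a trifluoroacetyl group, whose carbonyl carbon is bonded directly to N5 and carries the trifluoromethyl group. The alkene `C1CC1[CH:6]=[CH2:9]` has a terminal double bond, C9-C6. C9 is a methylene end with two hydrogens and no other group. C6 bears one hydrogen and a cyclopropyl group, a three-membered carbon ring joined to C6 through one of its ring carbons. The step drawn here, read from left to right, is a 1,3-dipolar cycloaddition of an azimine to an alkene.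

The two end atoms of the azimine meet the two carbon atoms of the alkene. N4-C9 forms, joining the methyl-bearing nitrogen to the methylene end. N5-C6 forms, joining the acylated nitrogen to the carbon that bears the cyclopropyl group. N4-N3 drops to a single bond, and C9-C6 drops to a single bond. The transition state of this step has the exo shape. The product `C[N:4]1[N:3](C)[N:5](C(=O)C(F)(F)F)[C@@H:6](C2CC2)[CH2:9]1` holds a new five-membered ring of three nitrogen atoms and two carbon atoms, and no atom in it carries a formal charge. C6 is now a stereocentre, bearing N5, C9, its hydrogen and the intact cyclopropyl group, and C9 is a ring methylene bonded to N4.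

Gas phase, electronic energies, barriers from the separated molecules; the geometries come from B3LYP-D3(BJ)/def2-SVP. This step's barrier is 12.4 kcal/mol at B3LYP/def2-SVP and 2.4 kcal/mol at B3LYP-D3(BJ)/def2-SVP: it moves by -10.0 kcal/mol. Eight of ten of the 162 steps of its class computed alike show a move between -11.6 kcal/mol and -8.5 kcal/mol, with a median of -10.3 kcal/mol: this step lies inside that span. What to allow for on a next step of this class computed alike: 1.8 kcal/mol around the barrier at B3LYP/def2-SVP with the class's median added, as in eight of ten or more of these steps. This step's own sum, 2.1 kcal/mol, misses its barrier at B3LYP-D3(BJ)/def2-SVP by 0.3 kcal/mol: within the allowance; with nothing added the two barriers lie 10.0 kcal/mol apart; this step is itself among the 162 steps counted. B3LYP-D3(BJ)/def2-SVP puts this step's barrier too low: on the same geometries ωB97M-V/def2-TZVP gives 11.3 kcal/mol.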